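`CC(=O)[C:4](C)=[N+:3]=[N-:7].COC[CH:9]=[S:8]`

Five atoms, C4, N3, N7, C9 and S8, make up the ring in which the bonds change in `CC(=O)[C:4](C)=[N+:3]=[N-:7].COC[CH:9]=[S:8]>>COC[C@H:9]1[N:7]=[N:3][C@:4](C)(C(C)=O)[S:8]1`. As drawn, from left to right, this step is a 1,3-dipolar cycloaddition of a diazo compound to a thiocarbonyl group. Partner A is `CC(=O)[C:4](C)=[N+:3]=[N-:7]`, which bears N3, C4 and N7, and partner B is `COC[CH:9]=[S:8]`, which bears S8 and C9. The drawn product shows what has to happen inside the ring. C4-S8 forms and N7-C9 forms, and these two new bonds close it. C4-N3 drops to a single bond, S8-C9 drops to a single bond, and N3 and N7 are joined by a double bond on both sides of the drawing. Each ring carbon carries substituents: C4 has a methyl group and an acetyl group, and C9 has a hydrogen and a methoxymethyl group. How long are the two new contacts at the transition state, and how does that structure divide the work between the partners?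

The optimised transition state has lengths of 2.47 Å for C4-S8 and 2.11 Å for N7-C9 at the transition state, with a single imaginary frequency of 312i cm-1. The product end of the path has C4-S8 measuring 1.86 Å at the product end of the path and N7-C9 measuring 1.47 Å. The transition state is s-cis: the oxygen of the carbonyl group on C4 stands on the same side of its bond to C4 as the double bond C4-N3.

The bond orders are of Wiberg's kind, in the IAO basis and the charges are IAO charges, at B3LYP-D3(BJ)/def2-SVP. How far has each forming bond come? The transition state holds C4-S8 with a bond order of 0.32 at the transition state and N7-C9 with a bond order of 0.38. Measured against both ends of the path, C4-S8 has made 34% of its change in bond order, and N7-C9 has made 37% of its change in bond order. N7-C9 and C4-S8 are about equally far along at the transition state. The bonds present in the reactants appear there as C4-N3 with a bond order of 1.28 at the transition state, S8-C9 with a bond order of 1.50 and N3-N7 with a bond order of 2.26. Where between reactant and product does this point lie? This is an early transition state, and along the path the bonds change in one stage.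

Which partner supplies electrons? Partner A has given up 0.17 e of charge at the transition state, and partner B has taken up 0.17 e of charge at the transition state. At one end of the new C4-S8 contact, the carbon carries -0.11 e on C4 at the reactant end of the path and 0.00 e on C4 at the transition state. At the other end, the sulfur carries 0.00 e on S8 at the reactant end of the path and -0.11 e on S8 at the transition state.

What does it cost to bend each partner into shape? Unless something else is named, an energy here is an electronic energy at ωB97M-V/def2-TZVP on geometries from B3LYP-D3(BJ)/def2-SVP in the gas phase and a barrier is counted from the separated molecules. For the two distortions, the electronic distortion energy of partner B at B3LYP-D3(BJ)/def2-SVP in the gas phase, 7.9 kcal/mol, is smaller than that of partner A, 18.8 kcal/mol. Against this cost stands an electronic interaction energy of -23.7 kcal/mol between the two distorted partners at the transition state at B3LYP-D3(BJ)/def2-SVP in the gas phase.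

How high is the barrier, and where does the step end? The calculation gives a barrier of 5.6 kcal/mol at ωB97M-V/def2-TZVP//B3LYP-D3(BJ)/def2-SVP in the gas phase, in electronic energy, above the separated molecules. The step closes with a -34.0 kcal/mol reaction energy at ωB97M-V/def2-TZVP//B3LYP-D3(BJ)/def2-SVP in the gas phase, in electronic energy, between the separate, relaxed molecules of the two sides.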